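The forecaster could see the structures, the bonds that change, the level, the medium and the question that was asked. It could see no number from the calculation. We put the step on the board as it is drawn: `CS(=O)(=O)[C:1]([CH:2]=[CH2:4])=[CH2:5].c1coc(C[CH:9]=[O:3])c1>>CS(=O)(=O)[C:1]1=[CH:2][CH2:4][O:3][C@H:9](Cc2ccco2)[CH2:5]1`. The step drawn here, read from left to right, is a hetero-Diels-Alder reaction of a diene with a heterodienophile. Partner A is `[CH2:4]=[CH:2][C:1](=[CH2:5])S(C)(=O)=O`, which bears C1, C2, C4 and C5, and partner B is `[O:3]=[CH:9]Cc1ccco1`, which bears O3 and C9.

We can read a good deal off this drawing before any energy enters. Partner A carries the methylsulfonyl group on C1. C5 is the methylene end attached to C1, and C4 is the methylene end attached to C2. Partner B has its aldehyde carbon C9 doubly bonded to O3, and a methylene group links C9 to a furan ring. Two bonds form, C5-C9 and C4-O3, and the product holds a ring of six atoms. In that ring C1-C2 rises to a double bond, while C5-C1, C2-C4 and C9-O3 each drop to a single bond.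

Now we follow the forecaster through the structures. The forecaster reasoned that the sulfonyl group on C1 would lower the orbital energies of the diene. It reasoned that the aldehyde oxygen would be the more electron-rich end and that the aldehyde carbon would be the electrophilic site. The forecaster thought a negative charge developing near C5 could be stabilised by the sulfonyl group. The forecaster expected this polarization to keep the two forming bonds out of step. It expected C5-C9 to be considerably more advanced than C4-O3 at the transition state. The forecaster pictured both forming bonds roughly midway between contact and full bonds, and it inferred that the transition state would lie in the central region of the path. The forecaster thought the barrier would stem from a carbonyl group reluctant to act as a dienophile without a catalyst. It expected a diene deactivated toward its oxygen partner to add to that reluctance.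

We turn to the saddle point itself, on the exo path, where the reacting atoms form a ring of six. The calculation locates it with a single imaginary frequency of 543i cm-1, and the path runs in one stage.

How long are the forming bonds there? The optimised structure has C5-C9 measuring 2.11 Å at the transition state. The forecast of 2.05 Å for C5-C9 came out 0.06 Å too short, which counts as a hit. For the carbon-oxygen contact the same structure has C4-O3 measuring 1.99 Å. The forecast of 2.25 Å for C4-O3 came out 0.26 Å too long. For scale, the finished ring has C5-C9 measuring 1.53 Å at the product end of the path and C4-O3 measuring 1.41 Å.

Lengths alone leave us wanting bond orders, and here bond orders are Wiberg bond orders in the IAO basis and charges are IAO charges, at B3LYP-D3(BJ)/def2-SVP. The bond order of C5-C9 at the transition state, 0.43, and that of C4-O3, 0.39, are about the same. Within partner A the old diene shows a C5-C1 bond order of 1.43 at the transition state, a C1-C2 bond order of 1.40 and a C2-C4 bond order of 1.43. The carbonyl group of partner B shows a C9-O3 bond order of 1.46. C5-C9 makes up 55% of the stretching of the two forming bonds in the imaginary mode, and C4-O3 makes up 45% of the stretching of the two forming bonds in the imaginary mode. Along the path C5-C9 and C4-O3 change together.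

How far along the path is this structure? C5-C9 stands at 44% of its change in bond order at the transition state, and C4-O3 stands at 39% of its change in bond order. The two bonds are more nearly in step than the forecaster expected. On average the two forming bonds stand at 42% of their change in bond order. The blind forecast that the transition state would be central holds: the saddle point is central.

Next we ask which orbitals face each other across the gap between the partners. Partner B offers the HOMO of partner B at -6.4 eV at B3LYP-D3(BJ)/def2-SVP, and partner A offers the LUMO of partner A at -1.8 eV at B3LYP-D3(BJ)/def2-SVP. The gap from the HOMO of partner A to the LUMO of partner B at B3LYP-D3(BJ)/def2-SVP, 6.4 eV, is larger than the gap from the HOMO of partner B to the LUMO of partner A at B3LYP-D3(BJ)/def2-SVP, 4.6 eV. And where does the charge go? Partner A has given up 0.16 e of charge at the transition state, and partner B has taken up 0.16 e of charge at the transition state.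

Now the energy, the last question on the board. What follows is electronic energy at B3LYP-D3(BJ)/def2-TZVP on geometries from B3LYP-D3(BJ)/def2-SVP in the gas phase, with each barrier counted from the separated molecules, wherever nothing else is named. The closed ring comes with a reaction energy of -25.4 kcal/mol in electronic energy between the separate, relaxed molecules of the two sides at B3LYP-D3(BJ)/def2-TZVP//B3LYP-D3(BJ)/def2-SVP in the gas phase.

Reaching the saddle point costs each partner a distortion. The electronic distortion energy of partner A at B3LYP-D3(BJ)/def2-SVP in the gas phase, 25.6 kcal/mol, is larger than that of partner B, 13.9 kcal/mol. Once distorted, the partners meet with an electronic interaction energy of -20.4 kcal/mol between the two distorted partners at the transition state at B3LYP-D3(BJ)/def2-SVP in the gas phase. The 25.6 kcal/mol of electronic energy to distort partner A, the 13.9 kcal/mol of electronic energy to distort partner B and the electronic interaction energy of -20.4 kcal/mol between them add up to the barrier of 19.1 kcal/mol in electronic energy above the separated molecules at B3LYP-D3(BJ)/def2-SVP in the gas phase.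

For the step as a whole the calculation arrives at a barrier that comes to 21.6 kcal/mol in electronic energy above the separated molecules at B3LYP-D3(BJ)/def2-TZVP//B3LYP-D3(BJ)/def2-SVP in the gas phase. The blind forecast of 28.0 kcal/mol for the barrier in electronic energy above the separated molecules at B3LYP-D3(BJ)/def2-TZVP//B3LYP-D3(BJ)/def2-SVP in the gas phase came out 6.4 kcal/mol too high.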